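Start with the groups on the reacting atoms in `C/[N+:3]([O-:7])=[CH:6]/c1cccc(Cl)c1.COC[C:4]#[CH:5]>>COC[C:4]1=[CH:5][C@H:6](c2cccc(Cl)c2)[N:3](C)[O:7]1`. In the first molecule C6 is doubly bonded to N3, and C6 also carries one hydrogen and a chlorophenyl ring. N3 carries a methyl group and O7, with the plus charge on N3 and the minus charge on O7. The second molecule is a terminal alkyne: C5 carries a hydrogen, and C4 carries a methoxymethyl group.

As drawn, from left to right, this step is a 1,3-dipolar cycloaddition of a nitrone to an alkyne.

Two bonds form, C6-C5 and O7-C4. The product has a five-membered ring of O7, N3, C6, C5 and C4. C6-N3 drops to a single bond, and the triple bond C5-C4 ends up as a double bond. At the saddle point the reacting atoms form a ring of five atoms.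

The saddle point and the minima on both sides were optimised at B3LYP-D3(BJ)/def2-SVP, in gas phase, and every other level here is a single point on those geometries. How high is the barrier for this pair? How far does that number differ from level to level? And how much energy comes out on the way to the product?

What follows is electronic energy at B3LYP-D3(BJ)/def2-SVP in the gas phase, with each barrier counted from the separated molecules, wherever nothing else is named.

Take the shifts first, starting with the level that keeps the basis set of the geometry's own level. With B3LYP-D3(BJ)/def2-SVP as the reference, B3LYP/def2-SVP//B3LYP-D3(BJ)/def2-SVP gives a barrier, counted from the separated molecules, that is 8.2 kcal/mol higher, in electronic energy in the gas phase.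

Now comes a change of basis set. With B3LYP-D3(BJ)/def2-SVP as the reference, B3LYP/6-31G(d)//B3LYP-D3(BJ)/def2-SVP gives a barrier, counted from the separated molecules, that is 7.2 kcal/mol higher, in electronic energy in the gas phase (this shift includes the effect of dropping the dispersion correction).

On that second basis set, a different functional comes in. With B3LYP-D3(BJ)/def2-SVP as the reference, M06-2X/6-31G(d)//B3LYP-D3(BJ)/def2-SVP gives a barrier, counted from the separated molecules, that is 1.3 kcal/mol higher, in electronic energy in the gas phase.

The last level brings another functional and another basis set. With B3LYP-D3(BJ)/def2-SVP as the reference, ωB97M-V/def2-TZVP//B3LYP-D3(BJ)/def2-SVP gives a barrier, counted from the separated molecules, that is 3.9 kcal/mol higher, in electronic energy in the gas phase.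

Now the barriers themselves, in the same order. The reference for all these shifts is a barrier that comes to 9.0 kcal/mol in electronic energy above the separated molecules at B3LYP-D3(BJ)/def2-SVP in the gas phase. Next stands a barrier that comes to 17.2 kcal/mol in electronic energy above the separated molecules at B3LYP/def2-SVP//B3LYP-D3(BJ)/def2-SVP in the gas phase. The change of basis set brings a barrier that comes to 16.2 kcal/mol in electronic energy above the separated molecules at B3LYP/6-31G(d)//B3LYP-D3(BJ)/def2-SVP in the gas phase. The different functional on that basis set brings a barrier that comes to 10.3 kcal/mol in electronic energy above the separated molecules at M06-2X/6-31G(d)//B3LYP-D3(BJ)/def2-SVP in the gas phase. The last level brings a barrier that comes to 12.9 kcal/mol in electronic energy above the separated molecules at ωB97M-V/def2-TZVP//B3LYP-D3(BJ)/def2-SVP in the gas phase.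

That leaves the two ends of the reaction, taken in the same order. The geometry's own level has a -46.1 kcal/mol reaction energy in electronic energy between the separate, relaxed molecules of the two sides at B3LYP-D3(BJ)/def2-SVP in the gas phase. Next stands a -38.8 kcal/mol reaction energy in electronic energy between the separate, relaxed molecules of the two sides at B3LYP/def2-SVP//B3LYP-D3(BJ)/def2-SVP in the gas phase. The change of basis set brings a -40.5 kcal/mol reaction energy in electronic energy between the separate, relaxed molecules of the two sides at B3LYP/6-31G(d)//B3LYP-D3(BJ)/def2-SVP in the gas phase. The different functional brings a -53.3 kcal/mol reaction energy in electronic energy between the separate, relaxed molecules of the two sides at M06-2X/6-31G(d)//B3LYP-D3(BJ)/def2-SVP in the gas phase. The last level brings a -49.2 kcal/mol reaction energy in electronic energy between the separate, relaxed molecules of the two sides at ωB97M-V/def2-TZVP//B3LYP-D3(BJ)/def2-SVP in the gas phase.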